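`FC(F)(F)[C:6]#[N+:3][O-:9].O=C1CCC[CH:4]=[C:2]1Cl`

I start with the ring. Five atoms carry the change: C6, N3, O9, C4 and C2. Three of them come from one partner, `FC(F)(F)[C:6]#[N+:3][O-:9]`. There C6 bears the trifluoromethyl group and is drawn with a triple bond to N3, and N3 carries a formal positive charge next to the negative O9. The other two come from `O=C1CCC[CH:4]=[C:2]1Cl`. C2 and C4 are the two ends of the ring double bond. C2 holds the chlorine and sits next to the carbonyl carbon. C4 holds a hydrogen and continues into the chain of methylene groups.

Now the product, `O=C1CCC[C@H:4]2[O:9][N:3]=[C:6](C(F)(F)F)[C@@:2]12Cl`. I read off what has to happen. C6-C2 forms. O9-C4 forms. C6-N3 drops to a double bond. C2-C4 drops to a single bond. The formal charges on N3 and O9 are gone in the drawing. A new ring stands fused to the cyclohexanone, sharing C2 and C4.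

I write down my questions. How many stages does the path have? Where on the path does the transition state lie? How long are the two new bonds there? How high is the climb? Where does the energy stand at the product end?

I need conventions before I go on. For bonding, by bond order is meant the Wiberg bond order in the IAO basis, by charge the IAO charge. For energies, barriers are counted from the complex of the two partners; unless something else is named they are given in electronic energy, in the gas phase, at B3LYP-D3(BJ)/def2-SVP.

The shape of the path comes up at once. Along the path the bonds change in one stage. I take that and move along it.

Next, the top of the path. I look at the two gaps across the ring, one from C6 to C2 and one from O9 to C4. In the calculation, at 33% of the stretch of the path in which the bonds change the electronic energy at B3LYP-D3(BJ)/def2-SVP in the gas phase is 15.6 kcal/mol above the complex of the two partners, with C6-C2 at 2.22 Å (bond order 0.28), O9-C4 at 2.27 Å (0.24). As for its character, judged by how far the bond changes have come, the transition state is early.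

That point is the saddle, and I set the climb down as a barrier in electronic energy above the complex of the two partners at B3LYP-D3(BJ)/def2-SVP in the gas phase that comes to 15.6 kcal/mol. A second treatment on the same geometry yields a barrier in electronic energy above the complex of the two partners at ωB97M-V/def2-TZVP//B3LYP-D3(BJ)/def2-SVP in the gas phase that comes to 17.7 kcal/mol.

How far along does each new bond reach its midpoint? For the carbon-carbon bond, C6-C2 is half changed at 48% of the stretch of the path in which the bonds change. For the oxygen-carbon bond, O9-C4 is half changed at 53% of that stretch.

One thing is left. I go to the product end of the stretch and look at the same two contacts again, now as ring bonds of the new heterocycle. What are their lengths and bond orders there, and where is the energy? The computed path answers: at 99% of the stretch of the path in which the bonds change the electronic energy at B3LYP-D3(BJ)/def2-SVP in the gas phase is 27.4 kcal/mol below the complex of the two partners, with C6-C2 at 1.57 Å (bond order 0.95), O9-C4 at 1.59 Å (0.83).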